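`O=[S@@:1]1[CH2:4][C:2](c2ccccc2F)=[CH:9][CH2:8][O:6]1`

Read from the structures, the reactant is a six-membered ring of S1, C4, C2, C9, C8 and O6 in which sulfur carries an exocyclic oxygen and an ortho-fluorophenyl group sits on C2: `O=[S@@:1]1[CH2:4][C:2](c2ccccc2F)=[CH:9][CH2:8][O:6]1>>O=[S:1]=[O:6].Fc1ccccc1[C:2](=[CH2:4])[CH:9]=[CH2:8]`. As drawn, from left to right, this step is a retro-hetero-Diels-Alder loss of sulfur dioxide from a sultine to a diene. S1 is a stereocentre as drawn, bonded to the exocyclic oxygen, to the ring oxygen O6 and to the methylene carbon C4. O6 links S1 to a second methylene carbon, C8. Between these two methylene carbons lies the drawn double bond of the ring, C2-C9: C2 bears the aryl group and no hydrogen, while C9 bears one hydrogen and is joined to C8. The fluorine stands on the aryl carbon next to the one attached to C2, and neither the fluorine nor the aryl ring belongs to the atoms whose bonds change. Two bonds of the ring break, C4-S1 and C8-O6, and these cut the sulfur unit away from the four-carbon chain. Within that chain, C2-C9 drops to a single bond, while C4-C2 and C9-C8 each rise to a double bond. At sulfur, O6-S1 rises to a double bond. No bond to hydrogen changes in the step. New in the products are a diene with methylene ends at C4 and C8 and the aryl group on C2, and a sulfur dioxide in which S1 bears two doubly bonded oxygens and is no longer a stereocentre. At the saddle point the reacting atoms form a ring of six atoms, and the arrangement is endo. Geometries from B3LYP-D3(BJ)/def2-SVP; on them electronic energies in the gas phase, barriers from the reactant at its lowest located minimum. From B3LYP-D3(BJ)/def2-SVP to ωB97M-V/def2-TZVP this step's barrier goes from 19.8 kcal/mol to 24.2 kcal/mol: by +4.4 kcal/mol. That move has a median of +4.9 kcal/mol in its class (105 steps computed alike) and runs from +3.5 kcal/mol to +7.6 kcal/mol in eight of ten: this step lies inside that span. For a next step of this class computed alike: add the class's median to the barrier at B3LYP-D3(BJ)/def2-SVP and allow for 2.7 kcal/mol: in eight of ten or more of these steps the sum lay that near the barrier at ωB97M-V/def2-TZVP. For this step too the sum came within the allowance: 24.7 kcal/mol, 0.5 kcal/mol from its barrier at ωB97M-V/def2-TZVP; without the median added the miss is 4.4 kcal/mol; this step is one of the 105 steps counted.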